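I start with what is drawn. One molecule is `O=[C:1]=[CH:5]F`, a ketene. C1 is its central carbon, with an oxygen doubly bonded to it. C5 is its terminal carbon, and C5 carries one fluorine and one hydrogen. The other molecule is `C[Si](C)(C)CC[CH:2]=[O:4]`, an aldehyde. C2 is the carbonyl carbon and O4 is its oxygen. C2 carries one hydrogen and a two-carbon chain that ends in a trimethylsilyl group.

Now the bonds. C5-C2 forms. C1-O4 forms. C5-C1 drops to a single bond. C2-O4 drops to a single bond. I write the change down as one reaction: `O=[C:1]=[CH:5]F.C[Si](C)(C)CC[CH:2]=[O:4]>>C[Si](C)(C)CC[C@@H:2]1[C@H:5](F)[C:1](=O)[O:4]1`. The product is a four-membered lactone. Its ring holds three carbons and one oxygen. Fluorine stays on C5, the chain stays on C2, and those two ring carbons are now neighbours.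

Where is the fork? Both paths make the same bonds. They part at the relative arrangement of fluorine and chain. One path goes to the cis lactone, `C[Si](C)(C)CC[C@H]1OC(=O)[C@H]1F`. The other goes to the trans lactone, `C[Si](C)(C)CC[C@@H]1OC(=O)[C@H]1F`. I call them the cis lactone path and the trans lactone path. Which of them has the lower barrier?

From the structures alone, one would ask how fluorine and chain meet as the ring closes. The forecaster pictured a crossed approach in which the ketene turns as the second bond closes. It expected the hydrogen on C5 to be the atom that passes over the carbonyl oxygen during that turn. A fluorine there would meet lone-pair repulsion with O4 and the ketene oxygen. The forecaster reasoned that the trans lactone path would send fluorine through the inner region near the oxygens, and that this would raise its saddle. The forecaster judged that fluorine was small enough to sit cis to the chain at low cost. The forecaster thought that the fluorine dipole would lie more favourably against the forming ester group on the side of the chain. The silyl group was thought to act on both paths alike. The forecaster expected that the two saddles would differ mainly in subtle electrostatic contacts. The forecaster expected that the cis lactone path would have the lower barrier, and that the gap between the two would be small.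

What follows is electronic energy at ωB97M-V/def2-TZVP on geometries from B3LYP-D3(BJ)/def2-SVP in the gas phase wherever nothing else is named, with each barrier counted from the separated molecules. On the two barriers, the blind forecast that the cis lactone path would have the lower barrier does not hold: the barrier in electronic energy above the separated molecules at ωB97M-V/def2-TZVP//B3LYP-D3(BJ)/def2-SVP in the gas phase on the cis lactone path, 11.5 kcal/mol, is higher than that on the trans lactone path, 10.2 kcal/mol. I commit to those two heights and move on.

Now the difference between the paths. The barrier in electronic energy above the separated molecules at ωB97M-V/def2-TZVP//B3LYP-D3(BJ)/def2-SVP in the gas phase of the trans lactone path lies 1.3 kcal/mol below that of the cis lactone path. The trans lactone path is favoured over the cis lactone path, of the paths computed. One more check, on the size of that difference. The blind forecast of 1.3 kcal/mol for the gap by which the cis lactone path would lie below the other, both barriers taken in electronic energy above the separated molecules at ωB97M-V/def2-TZVP//B3LYP-D3(BJ)/def2-SVP in the gas phase, came out 2.6 kcal/mol too large.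

I turn to the transition states themselves. Bond orders are Wiberg bond orders in the IAO basis and charges are IAO charges, at B3LYP-D3(BJ)/def2-SVP. The transition state is early in both paths. The two paths are about the same in the mean share of their change in bond order that the two forming bonds have made, the charge on C5, the charge on C1, the charge on C2 and the synchronicity, all at the transition state. O4 comes next, the oxygen that ends up in the ring. The charge on O4 at the transition state of the trans lactone path, -0.35 e, is more positive than that at the transition state of the cis lactone path, -0.38 e.

Now the far end of each path, the two lactones. The reaction energy in electronic energy between the separate, relaxed molecules of the two sides at ωB97M-V/def2-TZVP//B3LYP-D3(BJ)/def2-SVP in the gas phase on the cis lactone path, -46.7 kcal/mol, and that on the trans lactone path, -46.5 kcal/mol, are about the same.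

One step remains for me: the level used for the geometries. The barrier in electronic energy above the separated molecules at B3LYP-D3(BJ)/def2-SVP in the gas phase on the cis lactone path, 8.5 kcal/mol, is higher than that on the trans lactone path, 7.1 kcal/mol.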